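Which bonds have to be made and broken in `FC(F)(F)[C:4]#[N+:8][O-:3].O=S(=O)(c1ccc(Cl)cc1)[C:7]#[N:2]>>O=S(=O)(c1ccc(Cl)cc1)[c:7]1[o:3][n:8][c:4](C(F)(F)F)[n:2]1`, and what does the calculation say about this step?

Two bonds have to be made, C4-N2 and O3-C7, and they join `[O-][N+]#CC(F)(F)F` to `N#CS(=O)(=O)c1ccc(Cl)cc1`; no pair of atoms bonded on the left comes apart on the right. As drawn, from left to right, this step is a 1,3-dipolar cycloaddition of a nitrile oxide to a nitrile.

Take the two molecules on the left in turn. The nitrile oxide is a chain of three reacting atoms: C4 is triple-bonded to N8, and N8 is singly bonded to O3. N8 carries the formal positive charge and O3 the formal negative one. The other substituent on C4 is a trifluoromethyl group. The nitrile is a sulfonyl cyanide: C7 is triple-bonded to N2, and the other substituent on C7 is a sulfonyl sulfur. That sulfur holds two oxo oxygens and a benzene ring with a chlorine para to it.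

The new bonds tie the ends of the chain to the two atoms of the nitrile: the carbon end, C4, takes N2, and the oxygen end, O3, takes C7. The product is a neutral molecule with a ring of five atoms, running C7, N2, C4, N8, O3 and back to C7. Its ring is an oxadiazole, with the trifluoromethyl group on C4 and the sulfonyl group on C7. Written with alternating bonds, this ring has double bonds at C4-N8 and N2-C7, each of which is triple on the left.

The comparison is of electronic energies in the gas phase; both levels are run on one set of geometries, from B3LYP-D3(BJ)/def2-SVP; by reaction energy is meant the difference between the separate, relaxed molecules of the two sides. This step's reaction energy reads -54.6 kcal/mol at B3LYP/def2-SVP and -59.5 kcal/mol at B3LYP-D3(BJ)/def2-SVP; that is a shift of -4.9 kcal/mol. In this class, with 66 steps counted, the shift has its median at -4.4 kcal/mol; -5.0 kcal/mol to -3.7 kcal/mol holds eight of ten; this step is among those counted and lies inside that span. For a further step in this class, its reaction energy at B3LYP/def2-SVP less 4.4 kcal/mol stands for the one at B3LYP-D3(BJ)/def2-SVP, with a margin of 0.7 kcal/mol (how far the span above reaches from its median); the margin is on the shift between the two levels alone, not on how accurate either level is. For this step the rule yields -54.6 kcal/mol less 4.4 kcal/mol, that is -59.0 kcal/mol, where B3LYP-D3(BJ)/def2-SVP gives -59.5 kcal/mol; 0.5 kcal/mol apart, inside the margin.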